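`C[CH:3]=[C:1]=O.FC[CH:8]=[O:5]`

The bonds to make and break run among C1, C3, O5 and C8, as drawn here: `C[CH:3]=[C:1]=O.FC[CH:8]=[O:5]>>C[C@@H:3]1[C:1](=O)[O:5][C@H:8]1CF`. The step drawn here, read from left to right, is a [2+2] cycloaddition of a ketene with a carbonyl compound to a beta-lactone. On the left stands the ketene `C[CH:3]=[C:1]=O`, methylketene, with C1 as its central carbon, doubly bonded both to its oxygen and to C3. Beside it stands the aldehyde `[O:5]=[CH:8]CF`, fluoroacetaldehyde, with C8 as its carbonyl carbon and O5 as its carbonyl oxygen. On the right stands one molecule, `C[C@@H:3]1[C:1](=O)[O:5][C@H:8]1CF`, a four-membered lactone. C3-C8 forms as a new carbon-carbon bond, and C1-O5 forms as a new carbon-oxygen bond. C3-C1 drops to a single bond, and C8-O5 drops to a single bond. C3 carries a methyl group and one hydrogen. C8 carries a fluoromethyl group and one hydrogen. Both are stereocentres in the product, each drawn with a fixed configuration, and C1 is the ring's carbonyl carbon. One set of geometries, optimised at B3LYP-D3(BJ)/def2-SVP, serves both levels; each reaction energy is taken between the separate, relaxed molecules of the two sides; the energies are electronic, in the gas phase. For this step the calculation gives a reaction energy of -32.5 kcal/mol at B3LYP/def2-SVP and of -36.9 kcal/mol at B3LYP-D3(BJ)/def2-SVP; the shift is -4.4 kcal/mol. For this class (383 counted steps), the shift has a median of -5.6 kcal/mol, eight of ten from -7.2 kcal/mol to -4.3 kcal/mol; among those counted, this step lies inside that span. For a further step in this class, the class's rule gives that step's reaction energy at B3LYP-D3(BJ)/def2-SVP as the one at B3LYP/def2-SVP less 5.6 kcal/mol, usually to within 1.6 kcal/mol, that span's farthest reach from its median; the margin is on the shift between the two levels alone, not on how accurate either level is. On this step: -32.5 kcal/mol less 5.6 kcal/mol gives -38.1 kcal/mol; the value computed at B3LYP-D3(BJ)/def2-SVP is -36.9 kcal/mol, 1.2 kcal/mol away, inside the margin.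

How often such an estimate holds was counted on some computed cases of the class; for further cases it may hold less often.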